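The forecaster could see the two drawn structures, the list of bonds that change, and the method to be used. It could see no energy, no distance and no charge. The starting material is `C=NCCC(N)(O)O`, with labels `O[C:7](CC[N:3]=[CH2:4])([OH:1])[NH2:2]`. C7 carries two hydroxyl groups and the amino nitrogen N2, and a chain of two methylene groups links C7 to the imine nitrogen N3, which is double-bonded to the terminal methylene carbon C4. The product is `CN(N)CCC(=O)O`, a carboxylic acid with a hydrazine unit at the other end of the chain.

Reading one drawing against the other gives the bookkeeping. O1-H1 breaks and C4-H1 forms, so the hydroxyl hydrogen moves to the imine carbon, which becomes a methyl group. C7-N2 breaks and N3-N2 forms, so the amino group leaves the carbon and ends up on the imine nitrogen. C7-O1 rises to a double bond, and C4-N3 drops to a single bond. The atoms O1, H1, C4, N3, N2 and C7 close a ring of six at the transition state.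

The forecaster mistakenly reasoned that a hydrogen leaving oxygen for the carbon end of an imine would have to travel with hydride-like character while the two nitrogens join (a hydroxyl hydrogen normally moves as a proton), and it thought this an electronically demanding combination. It argued that joining two nitrogen lone pairs should offer no strong driving force, and that pushing an unprotonated amino group off carbon should be costly. From this it expected a barrier well above that of a simple proton shift. The forecaster thought the second hydroxyl group on C7 would help by feeding electron density toward the departing amino group and by steadying the developing carbonyl group. It judged that the product should be reasonably stable, and that this would keep the transition state from lying very late. It therefore expected a saddle point in the middle of the path, with C7-N2 clearly stretched and H1 part of the way from O1 toward C4.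

Now to the optimised geometries, starting with the hydrogen. The hydroxyl bond begins with an O1-H1 distance of 0.97 Å at the reactant end of the path, and at the top of the path the calculation finds an O1-H1 distance of 1.37 Å at the transition state. On this distance, the forecast of 1.35 Å for O1-H1 was 0.02 Å too short, which counts as a hit. On its other side the hydrogen has a C4-H1 distance of 1.27 Å.

The amino group comes next. The bond that holds it to carbon starts with a C7-N2 distance of 1.45 Å at the reactant end of the path, and the saddle point shows a C7-N2 distance of 1.52 Å at the transition state. The forecast of 2.00 Å for C7-N2 was 0.48 Å too long. The two nitrogens stand at an N3-N2 distance of 1.92 Å.

How far has each bond come? One convention is needed here: by bond order is meant the Wiberg bond order in the IAO basis, by charge the IAO charge, at B3LYP-D3(BJ)/def2-SVP. For the hydrogen transfer, O1-H1 has made 62% of its change in bond order at the transition state, and C4-H1 has made 59% of its change in bond order. For the amino shift, N3-N2 has made 52% of its change in bond order, while C7-N2 has made 16% of its change in bond order. The motion over the top is that of the hydrogen: O1-H1 makes up 55% of the stretching of the four forming and breaking bonds in the imaginary mode, and C4-H1 makes up 43% of the stretching of the four forming and breaking bonds in the imaginary mode. Over the whole set, on average the four forming and breaking bonds stand at 47% of their change in bond order at the transition state. As to where that places the saddle point, the blind forecast that the transition state would be central holds: the saddle point is central.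

The charges tell how the hydrogen travels. H1 goes from 0.35 e on H1 at the reactant end of the path to 0.23 e on H1 at the transition state. The carbon that receives it goes from -0.12 e on C4 at the reactant end of the path to -0.35 e on C4 at the transition state.

That leaves the energies, and for these what follows is electronic energy at ωB97M-V/def2-TZVP on geometries from B3LYP-D3(BJ)/def2-SVP in the gas phase wherever nothing else is named, with each barrier counted from the minimum at the reactant end of the path. The two ends of the path are separated by a reaction energy of -0.3 kcal/mol in electronic energy between the minima at the two ends of the path at ωB97M-V/def2-TZVP//B3LYP-D3(BJ)/def2-SVP in the gas phase. Between them stands a barrier in electronic energy above the minimum at the reactant end of the path at ωB97M-V/def2-TZVP//B3LYP-D3(BJ)/def2-SVP in the gas phase that comes to 67.9 kcal/mol. Against that height, the blind forecast of 47.0 kcal/mol for the barrier in electronic energy above the minimum at the reactant end of the path at ωB97M-V/def2-TZVP//B3LYP-D3(BJ)/def2-SVP in the gas phase was 20.9 kcal/mol too low.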